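`C/C(=[N+](\C)[O-:5])[C:4]#[C:8]C`

Let us start with the ring, colleagues. Five atoms take part: O5, the nitrogen that carries it, the carbon doubly bonded to that nitrogen, then C4 and C8 of the alkyne. In the reactant `C/C(=[N+](\C)[O-:5])[C:4]#[C:8]C` these five stand as an open chain, with O5 bearing the negative formal charge at one end and C8, with its methyl group, at the other. In the product `CC1=[C:4]=[C:8](C)[O:5]N1C` the chain is closed into a five-membered ring.

What do the drawings ask of us? C8-O5 forms. That is the one new bond. The triple bond C8-C4 drops to a double bond. The nitrogen is drawn with a positive charge in the open chain and neutral in the ring, its double bond to carbon drops to a single bond, and C4 ends up with a double bond drawn on each side of it.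

So we write our questions on the board. How long is the contact between oxygen and carbon where the bond changes set in, and what does the energy stand at there? Where along the path does the transition state lie? How high is the top? Do the changes come in one stage or in several? And where does the closed ring end up relative to the open chain?

Two conventions, so that we all read the numbers alike. For the bonds, bond orders are Wiberg bond orders in the IAO basis. For the energies, barriers are counted from the minimum at the reactant end of the path; unless something else is named they are given in electronic energy, in the gas phase, at B3LYP-D3(BJ)/def2-SVP.

Now we walk the path from the reactant end and watch the gap between O5 and C8. The calculation gives us a point close to the start of the stretch: 3% into the stretch of the path in which the bonds change, the electronic energy at B3LYP-D3(BJ)/def2-SVP in the gas phase stands at 12.4 kcal/mol above the minimum at the reactant end of the path; C8-O5 is 2.45 Å long (bond order 0.13).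

Next we look for the top of the profile. According to the calculation, the transition state comes at 49% of the stretch of the path in which the bonds change. And judged by how far the bond changes have come, the transition state is early. At that top the calculation gives a barrier of 16.2 kcal/mol in electronic energy above the minimum at the reactant end of the path at B3LYP-D3(BJ)/def2-SVP in the gas phase. On the same geometries the calculation also gives a barrier of 15.1 kcal/mol in electronic energy above the minimum at the reactant end of the path at ωB97M-V/def2-TZVP//B3LYP-D3(BJ)/def2-SVP in the gas phase.

How far along is the new bond's midpoint? In the calculation, C8-O5 is half changed at 65% of the stretch of the path in which the bonds change. On the question of stages, along the path the bonds change in one stage.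

What remains is the product end, where we look at the closed ring and at its oxygen-carbon bond. Here the calculation gives this: 100% into the stretch of the path in which the bonds change, the electronic energy at B3LYP-D3(BJ)/def2-SVP in the gas phase stands at 3.6 kcal/mol above the minimum at the reactant end of the path; C8-O5 is 1.45 Å long (bond order 0.97).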